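In `C[C:3](=[C:7](N)N)[CH2:9]C.[CH2:5]=[CH2:6]>>C/[C:3]([C:7](N)(N)[CH2:6][CH3:5])=[CH:9]/C`, the bonds to be made are C7-C6 and C5-H9, and the bond to be broken is C9-H9. The bonds that change in this step: a carbon-carbon bond forms, a carbon-hydrogen bond forms, a carbon-hydrogen bond breaks, a carbon-carbon single bond becomes a double bond and two carbon-carbon double bonds become single bonds; the members of its class, steps that start from two molecules, drawn from a public data set and recomputed here, share this pattern. Membership goes by the changing bonds and by which of them share an atom, not by what else the molecules bear; the largest member has 10 non-hydrogen atoms. One reactant is an open-chain alkene with two amino groups on C7, one end of its double bond C7-C3. The other end, C3, bears a methyl group and C9, and C9 is a methylene carbon that carries H9, one further hydrogen and a methyl group. The other reactant is ethene, whose carbons C5 and C6 each bear two hydrogens. H9 passes from C9 to C5, and C6 joins C7. C6-C5 drops to a single bond, C7-C3 drops to a single bond, and C3-C9 rises to a double bond. At the saddle point the reacting atoms form a ring of six atoms: C3, C7, C6, C5, H9 and C9. In the product C7 is a saturated carbon bearing two amino groups, C3 and a new ethyl group, whose methyl end C5 now holds the former H9. The new double bond C3-C9 has a methyl group on each of its carbons, and C9 bears one hydrogen. The geometries come from B3LYP-D3(BJ)/def2-SVP; the barriers, electronic energies in the gas phase, count from the separated molecules. From B3LYP/def2-SVP to B3LYP-D3(BJ)/def2-SVP this step's barrier goes from 40.1 kcal/mol to 32.0 kcal/mol: by -8.1 kcal/mol. For that change the class's median is -7.9 kcal/mol over 41 steps computed alike; eight of ten lie between -9.9 kcal/mol and -6.2 kcal/mol; this step lies inside that span. For a next step computed alike expect the barrier at B3LYP-D3(BJ)/def2-SVP within 2.0 kcal/mol of its barrier at B3LYP/def2-SVP plus the class's median: of the steps counted, eight of ten or more bear that out. If nothing is added, this step's barrier at B3LYP/def2-SVP is 8.1 kcal/mol off the one at B3LYP-D3(BJ)/def2-SVP; the class's median added gives a sum of 32.2 kcal/mol, 0.2 kcal/mol away: within the allowance. This step belongs to the 41 steps counted.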